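Student: How high is the barrier for opening the three-membered ring in `[H]/N=C1/C[C@@H]2[CH-][N@H+]12`, and what does the transition state look like?

Tutor: Let us begin where somebody began who had only the drawings. The forecaster thought at once of charges that cancel. As drawn, the reactant `[H]/N=C1/C[C@@H:4]2[CH-:7][N@H+:6]12` has a three-membered ring made of C4, C7 and N6, fused to a second ring that carries the imine group. C7 bears a formal negative charge and N6 a formal positive one, and the two atoms are direct neighbours. The product `[H]/N=C1/C[CH:4]=[CH:7][NH:6]1` is a single five-membered ring without formal charges. N6-C4 breaks, and C7-C4 rises to a double bond.

The forecaster reasoned that opening the small ring would set free a great deal of energy. It reasoned that the collapse of the two formal charges into a neutral molecule should help as well. The forecaster argued, mistakenly, that the lone pair on C7 would already be lined up with the breaking bond, since the small ring would force it there; in fact the lone pair points out of that ring's plane, while the breaking bond lies in it. It thought that the new double bond and the lone pair growing on N6 could spread toward the imine. The forecaster concluded that the step should release much energy, so that the transition state should come early. The breaking bond was expected to need only some stretching beyond its starting value before the molecule runs on to the product. The barrier was therefore expected to be small.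

Now to the calculation, and the geometry comes before the energy. The optimised reactant has an N6-C4 distance of 1.50 Å at the reactant end of the path. At the saddle point, where the reacting atoms form a ring of three atoms, the same bond shows an N6-C4 distance of 1.77 Å at the transition state. The forecast of 1.85 Å for N6-C4 was 0.08 Å too long, which counts as a hit. The motion across the saddle point has a single imaginary frequency of 766i cm-1.

For the height of the climb a convention is needed: energies are given in electronic energy at ωB97M-V/def2-TZVP//B3LYP-D3(BJ)/def2-SVP in the gas phase, unless something else is named, and a barrier is counted from the minimum at the reactant end of the path. With that settled, the ring opening has a barrier in electronic energy above the minimum at the reactant end of the path at ωB97M-V/def2-TZVP//B3LYP-D3(BJ)/def2-SVP in the gas phase that comes to 10.2 kcal/mol. On this height, the blind forecast of 7.0 kcal/mol for the barrier in electronic energy above the minimum at the reactant end of the path at ωB97M-V/def2-TZVP//B3LYP-D3(BJ)/def2-SVP in the gas phase was 3.2 kcal/mol too low. Between the two ends the calculation finds a reaction energy in electronic energy between the minima at the two ends of the path at ωB97M-V/def2-TZVP//B3LYP-D3(BJ)/def2-SVP in the gas phase that comes to -91.8 kcal/mol.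

What remains is the question of how far the bonds have come at the top. A word on the quantities: the bond orders are of Wiberg's kind, in the IAO basis and the charges are IAO charges, at B3LYP-D3(BJ)/def2-SVP. The saddle point has an N6-C4 bond order of 0.55 at the transition state and a C7-C4 bond order of 1.28. The third side of the small ring has an N6-C7 bond order of 0.75. Along the path the bonds change in one stage. Counted against the whole change of the breaking bond, N6-C4 has made 41% of its change in bond order at the transition state. As to where the saddle point lies on the path, the blind forecast that the transition state would be early does not hold: the saddle point is central.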